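`Fc1ccc([C:4]2=[C:9](F)[C:7](=[O:6])[C:1](=[O:10])[O:3]2)cc1>>[O+:10]#[C-:1].Fc1ccc([C:4](=[O:3])[C:9](F)=[C:7]=[O:6])cc1`

`CC(=O)OC[C:4]1=[C:9](F)[C:7](=[O:6])[C:1](=[O:10])[O:3]1>>CC(=O)OC[C:4]([C:9](F)=[C:7]=[O:6])=[O:3].[C-:1]#[O+:10]`

The pair shown is made of two reactions of a single class: each time, from left to right as drawn, a loss of carbon monoxide from a furan-2,3-dione to an alpha-oxoketene.

Single change between the two: the group on C4, a 4-fluorophenyl ring in the 4-fluorophenyl member and an acetoxymethyl group in the acetoxymethyl member. Left-hand side, each member: one molecule built on a five-membered ring with one oxygen in it. Ring path: O3, C1, C7, C9, C4, back to O3, with O10 on C1, O6 on C7, and fluorine on C9. Right-hand side, each member: two molecules. One is carbon monoxide, made of C1 and O10. The other is an open chain, with O3 on C4, then C9 still bearing its fluorine, then C7 with O6 at the end.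

Bond changes, same for both members. Two bonds break: O3-C1 and C1-C7. O3-C4 rises to a double bond, C7-C9 rises to a double bond, C9-C4 drops to a single bond, and C1-O10 rises to a triple bond. No pair of labelled atoms is bonded on the right and unbonded on the left.

Where the group sits: on C4 on both sides, so directly on an atom whose bonds change, a ring carbon on the left and the carbonyl carbon on the right. In the acetoxymethyl member, the methylene carbon is the attachment point and the ester part lies beyond it. In the 4-fluorophenyl member, a ring carbon is the attachment point and the fluorine of that ring stands para to it.

Lower means further towards the negative; at 1.0 kcal/mol or less apart, two reaction energies are too close to call; neither the kind of energy nor the medium changes: each number is an electronic reaction energy in the gas phase; reactants and products keep the structures optimised at B3LYP-D3(BJ)/def2-SVP, at whichever level their energy is computed; both reaction energies are defined alike: the difference between the separate, relaxed molecules of the two sides, with the left-hand side subtracted.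

Taken at B3LYP-D3(BJ)/def2-SVP, the reaction energy is 31.2 kcal/mol in the 4-fluorophenyl member's case and 25.6 kcal/mol in the acetoxymethyl member's; the two differ by 5.6 kcal/mol, with the acetoxymethyl member the lower.

For the reaction energy at B3LYP-D3(BJ)/def2-TZVP the calculation returns 25.1 kcal/mol for the 4-fluorophenyl member and 18.8 kcal/mol for the acetoxymethyl member: the acetoxymethyl member is lower in reaction energy by 6.3 kcal/mol.

Subtracting the 4-fluorophenyl member's reaction energy from the acetoxymethyl member's gives the energy of a formal exchange: the acetoxymethyl member's reaction forwards, the 4-fluorophenyl member's backwards.

The step from B3LYP-D3(BJ)/def2-SVP to B3LYP-D3(BJ)/def2-TZVP changes the reaction energy of the 4-fluorophenyl member by -6.1 kcal/mol and that of the acetoxymethyl member by -6.8 kcal/mol; the difference between the two changes by 0.7 kcal/mol, from -5.6 kcal/mol to -6.3 kcal/mol.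

In this class, where 391 pairs of 284 reactions are counted, this change of level shifts a reaction energy by 6.5 kcal/mol and the difference within a pair by 0.3 kcal/mol, median sizes; in eight pairs out of ten the difference changes by at most 0.7 kcal/mol; a lower member can be named at B3LYP-D3(BJ)/def2-SVP in 231 pairs: at B3LYP-D3(BJ)/def2-TZVP the same member is lower in 220, the other in none, and the call is too close in 11; the pairs counted for the class include this pair.

Given a further pair from this class, take the difference at B3LYP-D3(BJ)/def2-TZVP to be its value at B3LYP-D3(BJ)/def2-SVP: within 0.7 kcal/mol of that value eight times out of ten; of the 231 ranked pairs the ranking survives in 220; single reaction energies are shifted at least twice as much, 6.5 kcal/mol against 0.3 kcal/mol in the median; agreement between the two settings is counted; the accuracy of either level is a separate matter.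

Held against that rule, this pair's difference changes by 0.7 kcal/mol, within the rule's 0.7 kcal/mol; the acetoxymethyl member stays the lower member, at B3LYP-D3(BJ)/def2-SVP and at B3LYP-D3(BJ)/def2-TZVP.

How often such an estimate holds was counted on some computed cases of the class; for further cases it may hold less often.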